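`COC(OC)[C:2]1=[CH:7][C@@H:1](C)[N:3]=[N:5][CH2:9]1>>COC(OC)[C:2](/[CH:7]=[CH:1]\C)=[CH2:9].[N:3]#[N:5]`

`C[C@@H:1]1[CH:7]=[C:2](c2ncco2)[CH2:9][N:5]=[N:3]1>>C/[CH:1]=[CH:7]\[C:2](c1ncco1)=[CH2:9].[N:5]#[N:3]`

The pair shown is made of two reactions of a single class: from left to right as drawn, a retro-Diels-Alder loss of dinitrogen from a 3,6-dihydropyridazine to a diene each time.

The dimethoxymethyl member and the oxazol-2-yl member start from the same kind of molecule, a six-membered ring with two neighbouring nitrogens, and both finish as two molecules: an open-chain diene and dinitrogen. On the left-hand side, the ring runs C1, N3, N5, C9, C2, C7 and back to C1, with double bonds at N3-N5 and C2-C7. C1 carries a methyl group and is a stereocentre, and C9 is a methylene. Two bonds break, C1-N3 and C9-N5, and this frees N3 and N5 as dinitrogen, where N3-N5 is a triple bond. In the carbon chain on the right-hand side, C1-C7 rises to a double bond, drawn cis, and C2-C9 rises to a double bond, which makes C9 a methylene end. C7-C2 drops to a single bond. The one group that changes is on C2: a carbon bearing two methoxy groups in the dimethoxymethyl member, and an oxazole ring joined through the carbon between its oxygen and nitrogen in the oxazol-2-yl member. On both sides, that group sits on C2, itself an atom whose bonds change, and next to C9, which carries a breaking bond.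

Which member has the lower, that is the more negative, reaction energy is said only for differences above 1.0 kcal/mol; for both members the reaction energy is taken between the separate, relaxed molecules of the two sides, right-hand side less left-hand side; reactants and products keep their gas-phase structures, and the solvent model is applied to these in a single-point calculation; what is compared throughout is the electronic reaction energy at B3LYP-D3(BJ)/def2-SVP.

The dimethoxymethyl member has a reaction energy of -28.3 kcal/mol in the gas phase, the oxazol-2-yl member one of -26.6 kcal/mol; the dimethoxymethyl member's reaction energy is the lower of the two, by 1.7 kcal/mol.

The dimethoxymethyl member's reaction energy in a conductor-like polarizable continuum model of toluene amounts to -26.3 kcal/mol, the oxazol-2-yl member's to -24.9 kcal/mol: the dimethoxymethyl member is lower in reaction energy by 1.4 kcal/mol.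

Subtracting the dimethoxymethyl member's reaction energy from the oxazol-2-yl member's gives the energy of a formal exchange: the oxazol-2-yl member's reaction forwards, the dimethoxymethyl member's backwards.

As the medium changes, the dimethoxymethyl member's reaction energy shifts by +2.0 kcal/mol, the oxazol-2-yl member's by +1.7 kcal/mol: the difference goes from +1.7 kcal/mol to +1.4 kcal/mol, a change of 0.3 kcal/mol.

Within the class (315 counted pairs from 253 reactions), a reaction energy shifts by 1.7 kcal/mol in the median, a difference by 0.2 kcal/mol (sizes only); eight in ten differences change by 0.4 kcal/mol at most; ranking is possible in the gas phase for 240 pairs: in the conductor-like model of toluene the ranking comes out the same in 233, opposite in none, too close to call in 7; this pair is part of that count.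

For a pair of the class that was not counted, carry the difference in the gas phase over unchanged; eight times out of ten the difference in the conductor-like model of toluene lies within 0.4 kcal/mol of that; of the 240 ranked pairs the ranking survives in 233; one reaction energy alone shifts by 1.7 kcal/mol in the median, at least double the 0.2 kcal/mol of a difference; agreement between the two settings is counted; the accuracy of the continuum model is a separate matter.

This pair: a change of 0.3 kcal/mol in the difference, within the 0.4 kcal/mol that covers eight pairs in ten; in the gas phase as in the conductor-like model of toluene, the lower reaction energy belongs to the dimethoxymethyl member.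

How often such an estimate holds was counted on some computed cases of the class; for further cases it may hold less often.

On the same geometries the more reliable ωB97M-V/def2-TZVP gives gas-phase reaction energies of -33.1 kcal/mol for the dimethoxymethyl member and -31.9 kcal/mol for the oxazol-2-yl member.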